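What barrier and what transition state belong to the step `CN[CH:9]=[O:6].C[CH2:2][NH:7][NH2:8]>>CN[CH:9]([OH:6])[CH2:2]C.[H]/[N:8]=[N:7]/[H]`?

On seeing the structures the forecaster pictured a single cyclic transfer of the ethyl carbon C2 to the carbonyl carbon C9 and of H8 from N8 to O6. It reasoned that moving a saturated carbon between two heavy atoms would force a partly bonded, pentacoordinate carbon with poor overlap. The forecaster thought the breaking carbon-nitrogen bond would be strong. The forecaster judged the carbonyl carbon to be a poor acceptor because the lone pair of the methylamino nitrogen would donate into the carbonyl. It expected the gain from the new nitrogen-nitrogen double bond and the oxygen-hydrogen bond to fall short of these costs. From them the forecaster inferred a figure for the barrier. Alkyl transfers were thought to pass through extended arrangements, so the forming C2-C9 bond should be long and only partly made. The hydrogen transfer was thought to be the easier part, and the N8-H8 bond should be clearly stretched with H8 on its way to O6. The forecaster assumed a step close to thermoneutral with bond making and bond breaking both partly advanced. It concluded that the transition state should sit in the middle of the path.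

Now the calculation. Partner A is `C[CH2:2][NH:7][NH2:8]`, which bears C2, H8, N7 and N8, and partner B is `CN[CH:9]=[O:6]`, which bears O6 and C9. The drawing fixes the bookkeeping: C2-C9 and H8-O6 form, C2-N7 and N8-H8 break, and N7 and N8 leave in `[H]/[N:8]=[N:7]/[H]` while C9 and O6 stay in `C[CH2:2][CH:9]([OH:6])NC`. In the same step N7-N8 rises to a double bond and C9-O6 drops to a single bond. The path has a single stage.

Geometry comes first. The new carbon-carbon bond ends with C2-C9 measuring 1.53 Å at the product end of the path, and the optimised saddle point has C2-C9 measuring 2.15 Å at the transition state. The forecast of 2.15 Å for C2-C9 came out exactly right, which counts as a hit. On the hydrogen side the path starts from N8-H8 measuring 1.03 Å at the reactant end of the path and reaches N8-H8 measuring 1.08 Å at the transition state. The forecast of 1.25 Å for N8-H8 came out 0.17 Å too long. The remaining two bonds on the ring show H8-O6 measuring 1.53 Å and C2-N7 measuring 2.40 Å.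

Next comes the bonding. By bond order is meant the Wiberg bond order in the IAO basis, by charge the IAO charge, at B3LYP-D3(BJ)/def2-SVP. The bond order of C2-C9 at the transition state, 0.46, is larger than that of H8-O6, 0.18, and the bond order of C2-N7 at the transition state, 0.31, is smaller than that of N8-H8, 0.71. The two bonds that change in order show N7-N8 with a bond order of 1.57 at the transition state and C9-O6 with a bond order of 1.44. How far has each bond come? C2-N7 stands at 69% of its change in bond order, and C2-C9 stands at 47% of its change in bond order. H8-O6 stands at 22% of its change in bond order, while N8-H8 stands at 24% of its change in bond order. Along the path N8-H8 and H8-O6 change together, and along the path N8-H8 lags behind C2-N7. On average the four forming and breaking bonds stand at 41% of their change in bond order at the transition state. The blind forecast that the transition state would be central holds: the transition state is central.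

Charge moves between the partners on the way up: partner A has given up 0.21 e of charge at the transition state, and partner B has taken up 0.21 e of charge at the transition state. At N8 the path runs from a charge of -0.46 e on N8 at the reactant end of the path to a charge of -0.23 e on N8 at the transition state. For the frontier orbitals, the gap from the HOMO of partner A to the LUMO of partner B at B3LYP-D3(BJ)/def2-SVP, 6.9 eV, is smaller than the gap from the HOMO of partner B to the LUMO of partner A at B3LYP-D3(BJ)/def2-SVP, 8.4 eV.

The energy remains, and with it the main question. What follows is electronic energy at M06-2X/def2-TZVP on geometries from B3LYP-D3(BJ)/def2-SVP in the gas phase wherever nothing else is named, with each barrier counted from the complex of the two partners. The 82.9 kcal/mol of electronic energy to distort partner A, the 23.5 kcal/mol of electronic energy to distort partner B and the electronic interaction energy of -34.1 kcal/mol between them add up to the barrier of 72.3 kcal/mol in electronic energy above the separated molecules at B3LYP-D3(BJ)/def2-SVP in the gas phase. Between the two ends of the path lies a 17.2 kcal/mol reaction energy in electronic energy between the minima at the two ends of the path at M06-2X/def2-TZVP//B3LYP-D3(BJ)/def2-SVP in the gas phase. At this level and between these minima, the step is more uphill than the nearly thermoneutral one that the forecaster assumed. The step itself demands a barrier in electronic energy above the complex of the two partners at M06-2X/def2-TZVP//B3LYP-D3(BJ)/def2-SVP in the gas phase that comes to 92.2 kcal/mol. The blind forecast of 50.0 kcal/mol for the barrier in electronic energy above the complex of the two partners at M06-2X/def2-TZVP//B3LYP-D3(BJ)/def2-SVP in the gas phase came out 42.2 kcal/mol too low.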